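How high is the barrier of the step `O=[c:3]1[o:7][n:2][c:1](-[c:4]2ccc(-c3ccccc3F)o2)[o:5]1>>O=[C:3]=[O:7].Fc1ccccc1-c1cc[c:4]([N:2]=[C:1]=[O:5])o1`, and what does that number stand for?

The reactant is a five-membered ring. C1 carries the furan ring through its carbon C4 and has N2 and O5 as ring neighbours. C3 is the carbonyl carbon between O5 and O7, and O7 is bonded to N2. The furan ring bears an ortho-fluorophenyl group on its other carbon next to the furan oxygen. As drawn, C4-N2 forms, while C4-C1, N2-O7 and C3-O5 break. C1-O5 rises to a double bond, and so does O7-C3. C3 leaves with its two oxygens as carbon dioxide, and C4 ends on N2.

The step drawn here, read from left to right, is a loss of carbon dioxide from a dioxazolone to an isocyanate (the Lossen type).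

The forecaster expected the cleavage of the weak nitrogen-oxygen bond and the migrating aptitude of C4 to govern the barrier. The forecaster reasoned that an electron-rich furan ring should stabilise partial positive charge on the migrating carbon. The forecaster judged that the departure of a very stable small molecule should reduce the cost. For the reaction energy, the forecaster reasoned that trading the weak nitrogen-oxygen bond for the strong double bonds of carbon dioxide should leave the step strongly downhill.

Here the level is ωB97M-V/def2-TZVP//B3LYP-D3(BJ)/def2-SVP in the gas phase, energies are told in electronic energy and a barrier is measured from the reactant at its lowest located minimum, save where something else is named. The calculation finds a barrier of 43.6 kcal/mol at ωB97M-V/def2-TZVP//B3LYP-D3(BJ)/def2-SVP in the gas phase, in electronic energy, above the reactant at its lowest located minimum. On the height of the climb, the blind forecast of 30.0 kcal/mol for the barrier in electronic energy above the reactant at its lowest located minimum at ωB97M-V/def2-TZVP//B3LYP-D3(BJ)/def2-SVP in the gas phase turned out 13.6 kcal/mol too low.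

Zero-point energy is the vibrational energy that a molecule keeps even in its lowest state, counted here for the minimum and the saddle point alike. With that term the climb comes to a barrier of 40.7 kcal/mol at ωB97M-V/def2-TZVP//B3LYP-D3(BJ)/def2-SVP in the gas phase, in electronic energy with zero-point energy, above the reactant at its lowest located minimum. Enthalpy brings a barrier of 41.3 kcal/mol at ωB97M-V/def2-TZVP//B3LYP-D3(BJ)/def2-SVP in the gas phase, in enthalpy, above the reactant at its lowest located minimum. Harmonic free energy brings a barrier of 39.7 kcal/mol at ωB97M-V/def2-TZVP//B3LYP-D3(BJ)/def2-SVP in the gas phase, in free energy (harmonic, 1 atm), above the reactant at its lowest located minimum. Treating the low modes after Grimme yields a barrier of 40.0 kcal/mol at ωB97M-V/def2-TZVP//B3LYP-D3(BJ)/def2-SVP in the gas phase, in free energy (low modes after Grimme, 1 atm), above the reactant at its lowest located minimum. The molar standard state then gives a barrier of 40.0 kcal/mol at ωB97M-V/def2-TZVP//B3LYP-D3(BJ)/def2-SVP in the gas phase, in free energy (low modes after Grimme, 1 M), above the reactant at its lowest located minimum. On the level of the geometries, the barrier, counted from the reactant at its lowest located minimum, falls by 3.6 kcal/mol when free energy (low modes after Grimme, 1 atm) takes the place of electronic energy at B3LYP-D3(BJ)/def2-SVP in the gas phase.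

Turning to the level of theory, the barrier in electronic energy above the reactant at its lowest located minimum in the gas phase, always with the saddle point and the minima on both sides as optimised at B3LYP-D3(BJ)/def2-SVP, comes to 39.7 kcal/mol at B3LYP-D3(BJ)/def2-SVP, 45.6 kcal/mol at M06-2X/6-311+G(d,p), 44.2 kcal/mol at PBE0-D3(BJ)/def2-TZVP and 43.6 kcal/mol at ωB97M-V/def2-TZVP. From B3LYP-D3(BJ)/def2-SVP to M06-2X/6-311+G(d,p)//B3LYP-D3(BJ)/def2-SVP the barrier, counted from the reactant at its lowest located minimum, rises by 5.9 kcal/mol; both barriers are in electronic energy in the gas phase. Next, from B3LYP-D3(BJ)/def2-SVP to PBE0-D3(BJ)/def2-TZVP//B3LYP-D3(BJ)/def2-SVP the barrier, counted from the reactant at its lowest located minimum, rises by 4.5 kcal/mol; both barriers are in electronic energy in the gas phase.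

Acetonitrile is treated with two continuum models. The barrier, counted from the reactant at its lowest located minimum, moves by 1.0 kcal/mol on the way from the gas phase into a conductor-like polarizable continuum model of acetonitrile, at B3LYP-D3(BJ)/def2-SVP, in electronic energy: the two values count as about the same. With the other model, the barrier, counted from the reactant at its lowest located minimum, falls by 1.3 kcal/mol on the way from the gas phase into the SMD (solvation model based on density) continuum model of acetonitrile, at B3LYP-D3(BJ)/def2-SVP, in electronic energy. Toluene receives the same pair of models. The barrier, counted from the reactant at its lowest located minimum, moves by 0.5 kcal/mol on the way from the gas phase into a conductor-like polarizable continuum model of toluene, at B3LYP-D3(BJ)/def2-SVP, in electronic energy: the two values count as about the same. In the second of them, the barrier, counted from the reactant at its lowest located minimum, moves by 0.7 kcal/mol on the way from the gas phase into the SMD (solvation model based on density) continuum model of toluene, at B3LYP-D3(BJ)/def2-SVP, in electronic energy: the two values count as about the same.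

The path ends with a -43.1 kcal/mol reaction energy at ωB97M-V/def2-TZVP//B3LYP-D3(BJ)/def2-SVP in the gas phase, in electronic energy, between the minima at the two ends of the path. The geometry's own level has a -47.7 kcal/mol reaction energy at B3LYP-D3(BJ)/def2-SVP in the gas phase, in electronic energy, between the minima at the two ends of the path. Full separation gives a -39.8 kcal/mol reaction energy at ωB97M-V/def2-TZVP//B3LYP-D3(BJ)/def2-SVP in the gas phase, in electronic energy, between the separate, relaxed molecules of the two sides. The blind forecast of -58.0 kcal/mol for the reaction energy in electronic energy between the separate, relaxed molecules of the two sides at ωB97M-V/def2-TZVP//B3LYP-D3(BJ)/def2-SVP in the gas phase turned out 18.2 kcal/mol too low.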